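Notes to self, starting from what sits where: bromine on the diene, methoxymethyl on the thiocarbonyl compound, those are the groups at or beside the reacting atoms in `Br[C:3]([CH:6]=[CH2:2])=[CH2:9].COC[CH:8]=[S:5]>>COC[C@@H:8]1[CH2:2][CH:6]=[C:3](Br)[CH2:9][S:5]1`. As drawn, from left to right, this step is a hetero-Diels-Alder reaction of a diene with a thiocarbonyl compound.

The diene is `[CH2:2]=[CH:6][C:3](=[CH2:9])Br`, four carbons in a row, C9, C3, C6 and C2, with C9 and C2 as its two methylene ends. The bromine sits on the inner carbon C3, directly next to C9, and C6 carries one hydrogen. The partner is `COC[CH:8]=[S:5]`: C8 is double-bonded to S5 and carries one hydrogen and the methoxymethyl group, and S5 has no other substituent. The product side is a single molecule, `COC[C@@H:8]1[CH2:2][CH:6]=[C:3](Br)[CH2:9][S:5]1`, a six-membered ring of five carbons and one sulfur. Two bonds form: C2-C8 joins one methylene end of the diene to the thiocarbonyl carbon, and C9-S5 joins the other methylene end to the sulfur. C8-S5 drops to a single bond. C3-C9 drops to a single bond. C2-C6 drops to a single bond. C6-C3 rises to a double bond. In the product C8 is a stereocentre, bonded to S5, C2, the methoxymethyl group and one hydrogen, and C9 stands between S5 and the bromine-bearing C3.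

All energies are electronic energies in the gas phase; the geometries come from B3LYP-D3(BJ)/def2-SVP and stay the same at both levels; a reaction energy is the difference between the separate, relaxed molecules of the two sides. For this step the calculation gives a reaction energy of -45.9 kcal/mol at M06-2X/def2-TZVP and of -47.3 kcal/mol at ωB97M-V/def2-TZVP, a shift of -1.4 kcal/mol. Within the class, over 160 counted steps, the same change of level shifts the reaction energy by -2.8 kcal/mol in the median, by -4.3 kcal/mol to -1.4 kcal/mol in eight of ten; this step, one of those counted, lies at the upper end of that span. For a further step in this class, its reaction energy at M06-2X/def2-TZVP less 2.8 kcal/mol stands for the one at ωB97M-V/def2-TZVP, with a margin of 1.5 kcal/mol, that span's farthest reach from its median; the margin tells how well the one level can stand in for the other in this class, not how accurate either is; in this class the margin exceeds half of the median shift (1.5 kcal/mol against 2.8 kcal/mol): eight of ten counted steps shift the same way, by anything from -4.3 kcal/mol to -1.4 kcal/mol, so the rule gives the direction rather than the size. For this step the rule yields -45.9 kcal/mol less 2.8 kcal/mol, that is -48.7 kcal/mol; the calculation at ωB97M-V/def2-TZVP has -47.3 kcal/mol, a gap of 1.4 kcal/mol, inside the margin; taken over unchanged, the value at M06-2X/def2-TZVP would lie just as far, 1.4 kcal/mol, from the one at ωB97M-V/def2-TZVP.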